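`CC(C)/[CH:7]=[S+:1]/[O-:8].CNC(=O)[CH:4]=[CH2:5]`

Let us start with what sits on the reacting atoms. On the left of the board, C7 carries an isopropyl group and a double bond to S1, and S1 carries O8, with a formal plus charge on S1 and a formal minus charge on O8. Beside it we draw the alkene: C4 bears an amide group with a methyl on its nitrogen, and C5 is a bare methylene end. Here is the whole step: `CC(C)/[CH:7]=[S+:1]/[O-:8].CNC(=O)[CH:4]=[CH2:5]>>CNC(=O)[C@@H:4]1[C@@H:7](C(C)C)[S:1][O:8][CH2:5]1`.

The step drawn here, read from left to right, is a 1,3-dipolar cycloaddition of a sulfine (a thiocarbonyl oxide) to an alkene.

As drawn, C7-C4 forms and O8-C5 forms, and the ring that closes holds C4, C7, S1, O8 and C5, five atoms in all. C7-S1 drops to a single bond, and so does C4-C5. The product carries no formal charges.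

How high is the climb, and how much comes back at the end? The forecaster reasoned that the amide group would make the alkene a good partner for the dipole. It judged that sulfines were only moderately reactive dipoles. The forecaster thought the bond between two substituted carbons would keep the transition state from coming especially early. For the reaction energy, the forecaster reasoned that two new single bonds would replace the alkene pi bond and a weak carbon-sulfur pi bond. It expected the loss of the formal charges to pull the reaction along. It also expected the ring and its weak sulfur-oxygen link to hand some of that energy back.

Before we write any energy on the board, we fix our terms: unless something else is named, an energy here is an electronic energy at ωB97M-V/def2-TZVP on geometries from B3LYP-D3(BJ)/def2-SVP in the gas phase, and a barrier is counted from the separated molecules. This step's numbers are for its exo transition state. The calculation finds a barrier in electronic energy above the separated molecules at ωB97M-V/def2-TZVP//B3LYP-D3(BJ)/def2-SVP in the gas phase that comes to 17.3 kcal/mol. The blind forecast of 16.0 kcal/mol for the barrier in electronic energy above the separated molecules at ωB97M-V/def2-TZVP//B3LYP-D3(BJ)/def2-SVP in the gas phase lies 1.3 kcal/mol under the calculated value and counts as a hit.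

Now we walk through the kinds of energy for this one saddle point. Next on the board is a barrier in electronic energy with zero-point energy above the separated molecules at ωB97M-V/def2-TZVP//B3LYP-D3(BJ)/def2-SVP in the gas phase that comes to 19.0 kcal/mol. Then comes a barrier in enthalpy above the separated molecules at ωB97M-V/def2-TZVP//B3LYP-D3(BJ)/def2-SVP in the gas phase that comes to 18.3 kcal/mol.

The free energy of activation is the difference in Gibbs free energy between the transition state and the separated reactants, the quantity that enters the rate of the step.

For this step we write down a barrier in free energy (harmonic, 1 atm) above the separated molecules at ωB97M-V/def2-TZVP//B3LYP-D3(BJ)/def2-SVP in the gas phase that comes to 32.1 kcal/mol. Changing the treatment of the low modes gives a barrier in free energy (low modes after Grimme, 1 atm) above the separated molecules at ωB97M-V/def2-TZVP//B3LYP-D3(BJ)/def2-SVP in the gas phase that comes to 33.0 kcal/mol. The standard state is our last change of this sort, with a barrier in free energy (harmonic, 1 M) above the separated molecules at ωB97M-V/def2-TZVP//B3LYP-D3(BJ)/def2-SVP in the gas phase that comes to 30.2 kcal/mol. Its partner entry is a barrier in free energy (low modes after Grimme, 1 M) above the separated molecules at ωB97M-V/def2-TZVP//B3LYP-D3(BJ)/def2-SVP in the gas phase that comes to 31.1 kcal/mol.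

Now we hold the geometries still and change only the method. With the saddle point and the minima on both sides kept as optimised at B3LYP-D3(BJ)/def2-SVP, the barrier in electronic energy above the separated molecules in the gas phase comes to 5.4 kcal/mol at B3LYP-D3(BJ)/def2-SVP, 15.0 kcal/mol at B3LYP-D3(BJ)/def2-TZVP, 11.1 kcal/mol at M06-2X/6-311+G(d,p), 10.6 kcal/mol at ωB97X-D/def2-SVP and 17.3 kcal/mol at ωB97M-V/def2-TZVP. Taking the levels one at a time, going from B3LYP-D3(BJ)/def2-SVP to B3LYP-D3(BJ)/def2-TZVP//B3LYP-D3(BJ)/def2-SVP, in electronic energy in the gas phase, raises the barrier, counted from the separated molecules, by 9.6 kcal/mol. Likewise, going from B3LYP-D3(BJ)/def2-SVP to M06-2X/6-311+G(d,p)//B3LYP-D3(BJ)/def2-SVP, in electronic energy in the gas phase, raises the barrier, counted from the separated molecules, by 5.7 kcal/mol. For the last of these, going from B3LYP-D3(BJ)/def2-SVP to ωB97X-D/def2-SVP//B3LYP-D3(BJ)/def2-SVP, in electronic energy in the gas phase, raises the barrier, counted from the separated molecules, by 5.2 kcal/mol.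

That leaves the ring itself, where the step leads. The path ends with a -29.7 kcal/mol reaction energy in electronic energy between the minima at the two ends of the path at ωB97M-V/def2-TZVP//B3LYP-D3(BJ)/def2-SVP in the gas phase. Its two ends also give a -35.5 kcal/mol reaction energy in electronic energy between the minima at the two ends of the path at B3LYP-D3(BJ)/def2-SVP in the gas phase. The separate molecules show a -37.1 kcal/mol reaction energy in electronic energy between the separate, relaxed molecules of the two sides at ωB97M-V/def2-TZVP//B3LYP-D3(BJ)/def2-SVP in the gas phase. The blind forecast of -30.0 kcal/mol for the reaction energy in electronic energy between the separate, relaxed molecules of the two sides at ωB97M-V/def2-TZVP//B3LYP-D3(BJ)/def2-SVP in the gas phase lies 7.1 kcal/mol over the calculated value.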